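In `C[SiH:4](C)[C@H:1]1[CH:7]=[CH:8][CH:6]=[C:9]1c1ccco1>>C[SiH:4](C)[C@@H:7]1[CH:1]=[C:9](c2ccco2)[CH:6]=[CH:8]1`, the bond to be made is Si4-C7 and the bond to be broken is Si4-C1. As drawn, from left to right, this step is a [1,5]-sigmatropic shift of a silyl group around a cyclopentadiene ring. The reactant has a ring of five carbon atoms, C1, C7, C8, C6 and C9 in that order around the ring. C1 is its one saturated ring carbon: it carries a hydrogen and a dimethylsilyl group, whose silicon atom Si4 bears two methyl groups and one hydrogen. The two ring double bonds are C7-C8 and C6-C9, and the single bond C8-C6 joins them. C1 thus has a doubly bonded carbon on each side. One is C7, which carries a hydrogen; the other is C9, which carries a furan ring, attached through the furan carbon next to its oxygen. C8 and C6 each carry a hydrogen. Si4-C7 forms and Si4-C1 breaks in the same step. C1-C9 rises to a double bond and C8-C6 rises to a double bond, while C7-C8 drops to a single bond and C6-C9 drops to a single bond. No bond within the furan ring or the methyl groups changes. In the product, C7 is the saturated ring carbon, bearing a hydrogen and the dimethylsilyl group, and it is drawn as a stereocentre, as C1 is in the reactant. C1 now bears a hydrogen and links the silyl-bearing carbon to the furan-bearing carbon. Barriers from the reactant at its lowest located minimum, in electronic energy, in the gas phase, on geometries optimised at B3LYP-D3(BJ)/def2-SVP. This step's barrier reads 13.0 kcal/mol at M06-2X/def2-TZVP and 13.8 kcal/mol at ωB97M-V/def2-TZVP, a move by +0.8 kcal/mol. For that change the class's median is +1.0 kcal/mol over 212 steps computed alike; eight of ten lie between +0.7 kcal/mol and +1.1 kcal/mol; this step lies inside that span. The barrier at M06-2X/def2-TZVP with the class's median added came within 0.3 kcal/mol of the barrier at ωB97M-V/def2-TZVP in eight of ten or more of these steps: allow for as much on a next step of the class. Held against this step: the sum, 14.0 kcal/mol, lies 0.2 kcal/mol from the barrier at ωB97M-V/def2-TZVP, 13.8 kcal/mol: inside the allowance.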